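Which bonds have to be made and broken in `C[C@H:7]1[C:8](C2OCCO2)=[CH:5][CH2:6][S:9]1(=O)=O>>C/[CH:7]=[C:8](/C1OCCO1)[CH:5]=[CH2:6].O=[S:9]=O`? C7-S9 and C6-S9 break, and every pair of atoms bonded on the right is already bonded on the left.

The step drawn here, read from left to right, is a cheletropic loss of sulfur dioxide from a 3-sulfolene to a diene.

What is the starting molecule? The reactant `C[C@H:7]1[C:8](C2OCCO2)=[CH:5][CH2:6][S:9]1(=O)=O` is a five-membered ring of four carbons and one sulfur, running S9, C7, C8, C5, C6 and back to S9. S9 bears two oxo oxygens, and C8 and C5 share the ring's double bond. C7 is a stereocentre with a methyl group and one hydrogen. C8 bears a dioxolane ring, attached through the carbon between that ring's two oxygens. C5 has one hydrogen, and C6 is a methylene carbon.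

What stands on the other side? There are two separate molecules: the diene `[CH2:6]=[CH:5]/[C:8](=[CH:7]\C)C1OCCO1`, an open chain through C7, C8, C5 and C6, and sulfur dioxide `O=[S:9]=O`, in which S9 is bonded to two oxygens.

Which carbon-carbon bonds change as drawn? C7-C8 rises to a double bond. C5-C6 rises to a double bond. C8-C5 drops to a single bond.

What becomes of the stereocentre? It is gone in the diene, where the drawing places the methyl group and the dioxolane ring on opposite sides of C7-C8.

The energies are electronic, in the gas phase; the two levels differ in how the energy is computed, not in the structures: the geometries are those of B3LYP-D3(BJ)/def2-SVP; a reaction energy is the difference between the separate, relaxed molecules of the two sides. From B3LYP-D3(BJ)/def2-SVP to B3LYP-D3(BJ)/def2-TZVP this step's reaction energy goes from 11.6 kcal/mol to 15.0 kcal/mol: a shift of +3.4 kcal/mol. For this class (493 counted steps), the same change of level shifts the reaction energy by +4.1 kcal/mol in the median, by +2.3 kcal/mol to +5.6 kcal/mol in eight of ten; this step, one of those counted, lies inside that span. With a further step of this class in hand, the estimate of the reaction energy at B3LYP-D3(BJ)/def2-TZVP is the value at B3LYP-D3(BJ)/def2-SVP plus 4.1 kcal/mol; 1.8 kcal/mol is the margin (how far that span reaches from its median); it is the shift's spread that the margin measures: how near either level comes to the true value is another matter. Worked on this step, 11.6 kcal/mol plus 4.1 kcal/mol makes 15.7 kcal/mol, where B3LYP-D3(BJ)/def2-TZVP gives 15.0 kcal/mol; the difference, 0.7 kcal/mol, is inside the margin.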